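Take this reaction and look at what sits on and next to its reacting atoms: `C[C:9](=[CH2:4])[CH-:1][N+:7]#[C:5]c1cccnc1>>C[C:9]1=[CH:1][N:7]=[C:5](c2cccnc2)[CH2:4]1`. The step drawn here, read from left to right, is a 1,5-electrocyclisation of a C-vinyl nitrile ylide. What do you see in the reactant, `[CH2:4]=[C:9](C)[CH-:1][N+:7]#[C:5]c1cccnc1`? C5 carries a pyridine ring, with one ring carbon between the point of attachment and the ring nitrogen, and C5 is triply bonded to N7, which bears the formal plus charge. N7 is joined to C1, a carbon with one hydrogen and the formal minus charge. C1 is joined to C9, and C9 carries a methyl group and a double bond to C4, the methylene end. Which atoms have to meet? C4 and C5, the two ends of the chain, and C5-C4 is the one new bond. C9-C4 drops to a single bond, C1-C9 rises to a double bond, and C5-N7 goes from triple to double as drawn. What is new in `C[C:9]1=[CH:1][N:7]=[C:5](c2cccnc2)[CH2:4]1`? A five-membered ring with no formal charges, in which C4 is a ring methylene and C5 bears the pyridine ring and a double bond to N7. Counted from the reactant at its lowest located minimum: electronic energies, gas phase, geometries from B3LYP-D3(BJ)/def2-SVP throughout. This step's barrier reads 13.8 kcal/mol at B3LYP/def2-SVP and 12.7 kcal/mol at B3LYP-D3(BJ)/def2-SVP, a move by -1.1 kcal/mol. Among the 145 steps of its class computed alike the median move is -1.1 kcal/mol; between -2.5 kcal/mol and -0.3 kcal/mol lie eight of ten: this step lies inside that span. The median move of the class, -1.1 kcal/mol, falls short of the allowance in size, so the allowance weighs more; what carries over to a next step computed alike is the barrier at B3LYP/def2-SVP plus the class's median, with an allowance of 1.4 kcal/mol, as an estimate of the barrier at B3LYP-D3(BJ)/def2-SVP: it held in eight of ten or more of these steps. If nothing is added, this step's barrier at B3LYP/def2-SVP is 1.1 kcal/mol off the one at B3LYP-D3(BJ)/def2-SVP; the class's median added gives a sum of 12.7 kcal/mol, 0.0 kcal/mol away: within the allowance. The 145 steps counted include this step.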